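The nitrile oxide `[CH:6]#[N+:7][O-:2]` is a chain of three heavy atoms: C6 carries one hydrogen, N7 stands in the middle with a formal positive charge, and O2 at the other end has a formal negative charge. Its partner `O=[N+]([O-])/[CH:5]=[CH:9]/C1CC1` is an alkene with its two substituents drawn trans. C5 bears the nitro group, joined through its nitrogen, and C9 bears the cyclopropyl group; each of these two carbons also carries one hydrogen. The two alkene carbons differ and the two ends of the chain differ, so the chain can add to the double bond in two orientations. In each orientation C5-C9 drops to a single bond, and C6 ends up doubly bonded to N7 in a new ring of five atoms.

The nitro-bearing carbon at carbon path joins C6 to C5 and O2 to C9: `[CH:6]#[N+:7][O-:2].O=[N+]([O-])/[CH:5]=[CH:9]/C1CC1>>O=[N+]([O-])[C@@H:5]1[CH:6]=[N:7][O:2][C@H:9]1C1CC1`. Its product `O=[N+]([O-])[C@@H:5]1[CH:6]=[N:7][O:2][C@H:9]1C1CC1` has the nitro group on the ring carbon bonded to C6 and the cyclopropyl group on the ring carbon bonded to O2. The nitro-bearing carbon at oxygen path joins C6 to C9 and O2 to C5: `[CH:6]#[N+:7][O-:2].O=[N+]([O-])/[CH:5]=[CH:9]/C1CC1>>O=[N+]([O-])[C@H:5]1[O:2][N:7]=[CH:6][C@@H:9]1C1CC1`. Its product `O=[N+]([O-])[C@H:5]1[O:2][N:7]=[CH:6][C@@H:9]1C1CC1` has the nitro group on the ring carbon bonded to O2 and the cyclopropyl group on the ring carbon bonded to C6.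

The forecaster reasoned that the nitro group would leave the alkene electron-poor. It reasoned that the filled orbital of the dipole would meet the empty orbital of the alkene. That filled orbital was expected to be concentrated on O2, and the empty one was expected to be concentrated on C9. Matching these ends would pair O2 with C9 and would leave C6 to bond to C5. The forecaster argued that C5 could take up developing negative charge through the nitro group. The cyclopropyl group should stabilise positive character on C9 during the approach of the oxygen. The forecaster thought that the other orientation would deny the nitro group any role in the bond-forming event. The forecaster expected that the nitro-bearing carbon at carbon path would have the lower barrier, and that a clear margin would separate the two barriers.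

Energies are given in electronic energy at ωB97M-V/def2-TZVP//B3LYP-D3(BJ)/def2-SVP in the gas phase, unless something else is named, and a barrier is counted from the separated molecules. The blind forecast that the nitro-bearing carbon at carbon path would have the lower barrier holds: the barrier in electronic energy above the separated molecules at ωB97M-V/def2-TZVP//B3LYP-D3(BJ)/def2-SVP in the gas phase on the nitro-bearing carbon at oxygen path, 15.7 kcal/mol, is higher than that on the nitro-bearing carbon at carbon path, 13.8 kcal/mol. On the separation between the two, the blind forecast of 3.0 kcal/mol for the gap by which the nitro-bearing carbon at carbon path would lie below the other, both barriers taken in electronic energy above the separated molecules at ωB97M-V/def2-TZVP//B3LYP-D3(BJ)/def2-SVP in the gas phase, came out 1.1 kcal/mol too large, which counts as a hit.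

In the calculation the nitro-bearing carbon at carbon path is favoured over the nitro-bearing carbon at oxygen path, of the paths computed, and the barrier in electronic energy above the separated molecules at ωB97M-V/def2-TZVP//B3LYP-D3(BJ)/def2-SVP in the gas phase of the nitro-bearing carbon at oxygen path lies 1.9 kcal/mol above that of the nitro-bearing carbon at carbon path.

The two transition states come next. Charges are IAO charges and bond orders are Wiberg bond orders in the IAO basis, at B3LYP-D3(BJ)/def2-SVP. On position along the path, the transition state is early in both paths, and the two paths are about the same in the mean share of their change in bond order that the two forming bonds have made and the charge on C6, all at the transition state. How evenly do the two new bonds develop at these saddle points? A first difference appears here: the synchronicity at the transition state of the nitro-bearing carbon at carbon path, 0.90, is larger than that at the transition state of the nitro-bearing carbon at oxygen path, 0.72. Bond by bond, at the transition state of the nitro-bearing carbon at oxygen path, O2-C5 is less advanced than C6-C9.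

The charge on the oxygen end of the chain is the next question: the charge on O2 at the transition state of the nitro-bearing carbon at oxygen path, -0.27 e, is more positive than that at the transition state of the nitro-bearing carbon at carbon path, -0.31 e. The alkene carbons carry -0.14 e on C5 at the transition state of the nitro-bearing carbon at carbon path and -0.06 e on C9. Across the fork, the same two carbons carry -0.12 e on C9 at the transition state of the nitro-bearing carbon at oxygen path and -0.09 e on C5.

Beyond the saddle points lie the two ring products, and the reaction energy in electronic energy between the separate, relaxed molecules of the two sides at ωB97M-V/def2-TZVP//B3LYP-D3(BJ)/def2-SVP in the gas phase on the nitro-bearing carbon at oxygen path, -47.1 kcal/mol, is lower than that on the nitro-bearing carbon at carbon path, -45.6 kcal/mol. One further pair of barriers remains: the barrier in electronic energy above the separated molecules at B3LYP-D3(BJ)/def2-SVP in the gas phase on the nitro-bearing carbon at carbon path, 9.6 kcal/mol, is lower than that on the nitro-bearing carbon at oxygen path, 11.3 kcal/mol.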